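Study notes: the bonds to make and break, by label, all read off this drawing: `C1CC1[N+:7](=[CH2:8])[O-:6].C[N:1]=[CH2:4]>>C[N:1]1[O:6][N:7](C2CC2)[CH2:8][CH2:4]1`. The step drawn here, read from left to right, is a 1,3-dipolar cycloaddition of a nitrone to an imine. This way round is one of two ways in which these two partners could add; calculation alone does not settle which way such partners take in an experiment. C8-C4 and O6-N1 are the two new bonds on the product side. C8-N7 drops to a single bond, and C4-N1 drops to a single bond. On the left, the nitrone `[CH2:8]=[N+:7]([O-:6])C1CC1` has the formal positive charge on N7 and the formal negative charge on O6, with the methylene end C8 double-bonded to N7 and a cyclopropyl group on N7. The imine `[CH2:4]=[N:1]C` has N1 double-bonded to the methylene carbon C4 and carries a methyl group on N1. On the right stands one molecule, `C[N:1]1[CH2:4][CH2:8][N:7](C2CC2)[O:6]1`, with no formal charges and a saturated ring of five atoms: N1, O6, N7, C8, C4. Neighbours of N1 in it: the methyl carbon, C4 and O6. Neighbours of N7: the cyclopropyl carbon, C8 and O6.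

The two levels differ in how the energy is computed, not in the structures: the geometries are those of B3LYP-D3(BJ)/def2-SVP; reaction energies are differences between the separate, relaxed molecules of the two sides; all energies are electronic energies in the gas phase. This step's reaction energy is 6.8 kcal/mol at B3LYP/def2-SVP and 1.4 kcal/mol at B3LYP-D3(BJ)/def2-SVP; the shift is -5.4 kcal/mol. Within the class, over 73 counted steps, shifts run from -8.5 kcal/mol to -6.2 kcal/mol in eight cases of ten, with a median of -7.5 kcal/mol; this step, not one of those counted, lies over that span. For a further step of this class, take 7.5 kcal/mol off its reaction energy at B3LYP/def2-SVP to estimate the one at B3LYP-D3(BJ)/def2-SVP; 1.3 kcal/mol is the margin, that span's farthest reach from its median; the margin is on the shift between the two levels alone, not on how accurate either level is. This step by the rule: 6.8 kcal/mol less 7.5 kcal/mol comes to -0.7 kcal/mol, against 1.4 kcal/mol at B3LYP-D3(BJ)/def2-SVP; the difference, 2.1 kcal/mol, is outside the margin.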